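Bonds to make and break, by atom label, start from the drawing: `[CH:9]#[N+:7][NH-:5].CCOC(=O)[C:4]1=[CH:2]CCCC1>>CCOC(=O)[C@@:4]12CCCC[C@@H:2]1[CH:9]=[N:7][NH:5]2`. As drawn, from left to right, this step is a 1,3-dipolar cycloaddition of a nitrile imine to an alkene. C9-C2 and N5-C4 are the two new bonds, and no bond breaks as drawn. C9-N7 is a triple bond in the reactant and a double bond in the product; C2-C4 drops to a single bond. In the nitrile imine, C9 is the terminal carbon and carries one hydrogen, N7 in the middle bears the formal plus charge, and N5 at the other end bears the formal minus charge and one hydrogen. The alkene is an ethyl ester of a cyclohexene: C2 and C4 are atoms of a six-membered carbocycle, C4 carries the ester group, and C2 carries one hydrogen. The product has no formal charges. C9, N7, N5, C4 and C2 make up a new five-membered ring, fused to the six-membered carbocycle along C2-C4. C4 now bears N5, the ester group and two ring carbons, and C2 bears C9, one hydrogen and two ring carbons. Both are drawn as stereocentres. Every structure stays as optimised in the gas phase; a solvent model changes the energy alone; a barrier is counted from the separated molecules; all barriers rest on electronic energies from B3LYP-D3(BJ)/def2-SVP. This step has a barrier of 3.0 kcal/mol in the gas phase and one of 3.9 kcal/mol in a conductor-like polarizable continuum model of toluene, a shift of +0.9 kcal/mol with the change of medium. In the class as counted, 217 steps, the same change of medium shifts the barrier by +1.2 kcal/mol in the median, and by +0.8 kcal/mol to +1.7 kcal/mol in eight of ten; this step is one of the counted; it lies within that span. For a further step that belongs to this class, to get the barrier in the conductor-like model of toluene, add 1.2 kcal/mol to the one in the gas phase, plus or minus 0.5 kcal/mol (so far does the span reach from its median); the margin speaks of the shift alone and leaves open whether the continuum model is right. With this step's own numbers the rule reads 3.0 kcal/mol plus 1.2 kcal/mol, or 4.2 kcal/mol; computed in the conductor-like model of toluene, the barrier is 3.9 kcal/mol, a distance of 0.3 kcal/mol, inside the margin; with nothing added the gap would be 0.9 kcal/mol.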